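In `O=c1o[cH:4][cH:9][cH:6][c:8]1C(F)(F)F.c1csc([C:2]#[CH:1])c1>>O=C1O[C@H:4]2[CH:9]=[CH:6][C@:8]1(C(F)(F)F)[C:2](c1cccs1)=[CH:1]2` two bonds have to form, C8-C2 and C4-C1, and none has to break. C6-C9 rises to a double bond, C8-C6 and C9-C4 each drop to a single bond, and C2-C1 drops to a double bond. In the product C8 and C4 are joined by three bridges of two atoms each: C6 and C9, C2 and C1, and the carbonyl carbon with the ring oxygen.

The alkyne `[CH:1]#[C:2]c1cccs1` is the same in both reactions. Only the ring partner is changed: `O=c1o[cH:4][cH:9][cH:6][c:8]1C(F)(F)F` carries a trifluoromethyl group on C8, `O=c1o[cH:4][cH:9][cH:6][c:8]1Cl` a chloro group in the same spot. That group sits directly on an atom that gains a new bond, while C4 lies three bonds away from C8 whichever way round the ring one walks. What does swapping the one group do to the barrier? What happens at C8-C2, the new bond on the changed atom, and what happens at C4-C1 at the other end?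

For the energies that come now, unless something else is named, an energy here is an electronic energy at ωB97M-V/def2-TZVP on geometries from B3LYP-D3(BJ)/def2-SVP in the gas phase, and a barrier is counted from the separated molecules. In the calculation, from the chloro member to the trifluoromethyl member the barrier in electronic energy above the separated molecules at ωB97M-V/def2-TZVP//B3LYP-D3(BJ)/def2-SVP in the gas phase goes up by 3.2 kcal/mol, from 20.8 kcal/mol to 24.0 kcal/mol.

Now for the two transition states, one bond at a time. By bond order is meant the Wiberg bond order in the IAO basis, at B3LYP-D3(BJ)/def2-SVP. The group stands on C8. The bond to ask about next is C8-C2. How long is it when each member stands at the top of its barrier? In the optimised structures, C8-C2 at the transition state of the chloro member, 2.83 Å, is shorter than that bond at the transition state of the trifluoromethyl member, 3.10 Å. Then C4-C1, the new bond at the carbon next to the ring oxygen: how long is that one? C4-C1 at the transition state of the trifluoromethyl member, 1.88 Å, is shorter than that bond at the transition state of the chloro member, 1.94 Å.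

Which of the two new bonds has come further in each member? C4-C1 is further along than C8-C2 at the transition state of the trifluoromethyl member, and C4-C1 is further along than C8-C2 at the transition state of the chloro member. Where on the path do the two transition states stand? The transition state is early in both members. How evenly has the bond order moved across the pair? The two members are about the same in the share of its change in bond order that C8-C2 has made and the share of its change in bond order that C4-C1 has made, all at the transition state.

The products are `O=C1O[C@H]2C=C[C@]1(C(F)(F)F)C(c1cccs1)=C2` and `O=C1O[C@@H]2C=C[C@@]1(Cl)C(c1cccs1)=C2`, each with those three bridges. For the two products, the reaction energy in electronic energy between the separate, relaxed molecules of the two sides at ωB97M-V/def2-TZVP//B3LYP-D3(BJ)/def2-SVP in the gas phase for the chloro member, -36.5 kcal/mol, and that for the trifluoromethyl member, -36.4 kcal/mol, are about the same.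

Does the barrier go along with the C8-C2 distance at the transition state in this pair?

In this pair the lower barrier in electronic energy above the separated molecules at ωB97M-V/def2-TZVP//B3LYP-D3(BJ)/def2-SVP in the gas phase goes with the shorter C8-C2 distance at the transition state.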